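In `COc1ccccc1[C:9]1=[C:2](C(F)(F)F)[CH2:1][S:4](=O)(=O)[CH2:6]1>>COc1ccccc1[C:9]([C:2](C(F)(F)F)=[CH2:1])=[CH2:6].O=[S:4]=O`, C2 carries a trifluoromethyl group and C9 a phenyl ring whose methoxy group stands ortho to the bond from that ring to C9. C2 and C9 are the two carbons of the ring double bond, and each has a methylene neighbour in the ring: C1 is attached to C2, and C6 to C9. Both methylene carbons are bonded to S4, which bears two oxo oxygens and closes the ring between them. The reactant is a cyclic sulfone with five ring atoms, four of them carbon and one sulfur, and it holds one carbon-carbon double bond in the ring. One molecule of it gives two product molecules in one reaction step. C1-S4 and C6-S4 break, which opens the ring and takes the sulfur out of the carbon framework. C1-C2 rises to a double bond and C9-C6 rises to a double bond, and C2-C9 drops to a single bond. What is new in the organic product is an open chain of four carbons with two double bonds, with C1 and C6 now terminal methylene ends; S4 leaves with its two oxygens as a molecule of sulfur dioxide. A card (a summary in numbers, counted over reactions of one class) of this reaction's class rests on 32 reactions that we have computed ourselves; each is, as drawn, a cheletropic loss of sulfur dioxide from a 3-sulfolene to a diene; these reactions all start from a 3,4-disubstituted 3-sulfolene with a methoxy, methoxycarbonyl, phenyl or trifluoromethyl group on a double-bond carbon of the ring; they have 14 to 20 non-hydrogen atoms in all. From member to member of the card the group on the other double-bond carbon changes. A barrier counts from the minimum at the reactant end of the path; all energies are electronic, at ωB97M-V/def2-TZVP//B3LYP-D3(BJ)/def2-SVP in the gas phase. On the card the middle eight tenths of the barriers run from 33.2 kcal/mol to 35.6 kcal/mol, around a median of 33.7 kcal/mol. The card's test on itself: each member is left out in turn and given the median of the others; the mean absolute error is 1.3 kcal/mol, and 81% of the estimates lie within two kcal/mol. The estimate for this reaction is 33.6 kcal/mol: the median of the members beside it. This reaction's calculated barrier is 35.6 kcal/mol. Among the card's barriers this one lies at the upper edge of the span that holds eight of ten, within 0.1 kcal/mol of that end. At 2.0 kcal/mol too low, the estimate's miss is larger than the card's mean error of 1.3 kcal/mol. Of the two breaking bonds the card counts, in each reaction, the shorter and the longer; at the saddle point, for the shorter breaking bond (C6-S4 here) eight of ten of the card's reactions have 2.09 Å to 2.30 Å, the card estimates 2.22 Å, and the calculation gives 2.26 Å; for the longer breaking bond (C1-S4 here) eight of ten of the card's reactions have 2.35 Å to 2.45 Å, the card estimates 2.40 Å, and the calculation gives 2.41 Å.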